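I start with the drawn structures. Partner A is `[CH2-:8]/[N+:9](C)=[CH:7]/C#N`, which bears C7, C8 and N9, and partner B is `[CH:2]#[C:3]Cl`, which bears C2 and C3. C7 carries a cyano group and one hydrogen. C8 is a bare methylene end with the formal negative charge. N9 sits between them, bears a methyl group and holds the formal positive charge. On the other molecule, C3 carries the chlorine and C2 carries a hydrogen.

Now the product, `C[N:9]1[CH2:8][CH:2]=[C:3](Cl)[C@@H:7]1C#N`. It is a five-membered ring. I read off what has to happen. C7-C3 forms. C8-C2 forms. The triple bond C3-C2 drops to a double bond, and the double bond C7-N9 drops to a single bond. The cyano carbon ends up next to the chlorine-bearing carbon, and the methylene end joins the alkyne carbon that has the hydrogen.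

That leaves my questions. Do the two new bonds close in the same motion? Which one is tighter at the saddle point? How far along does the saddle point lie?

I take the sequence question. The computed path shows that along the path C8-C2 and C7-C3 change together, and the path runs in one stage. Good, I commit to that and go to the geometry. In the optimised saddle point, C7-C3 at the transition state, 2.50 Å, is longer than C8-C2, 2.46 Å. For scale, I look at where these distances end: C7-C3 at 1.52 Å at the product end of the path and C8-C2 at 1.50 Å.

Distances alone do not tell me how much bonding exists. I need bond orders, and I fix what the words mean: charges are IAO charges and bond orders are Wiberg bond orders in the IAO basis, at B3LYP-D3(BJ)/def2-SVP. By that count, the bond order of C7-C3 at the transition state, 0.18, and that of C8-C2, 0.21, are about the same. On progress, the two forming bonds have made 19% of their change in bond order on average at the transition state. As for its place between the two ends, the saddle point is early.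

Next question: which partner hands over electrons? The orbital gaps come to mind, and the gap from the HOMO of partner A to the LUMO of partner B at B3LYP-D3(BJ)/def2-SVP, 6.2 eV, and the gap from the HOMO of partner B to the LUMO of partner A at B3LYP-D3(BJ)/def2-SVP, 6.1 eV, are about the same. The charges are what I go by, and partner A has given up 0.12 e of charge at the transition state.

Now the energies. One convention before any of them: what follows is electronic energy at ωB97M-V/def2-TZVP on geometries from B3LYP-D3(BJ)/def2-SVP in the gas phase wherever nothing else is named, with each barrier counted from the complex of the two partners. What does it cost to bend each molecule into shape? In the decomposition, the electronic distortion energy of partner A at B3LYP-D3(BJ)/def2-SVP in the gas phase, 4.9 kcal/mol, is smaller than that of partner B, 8.0 kcal/mol. Against that cost stands an electronic interaction energy of -12.6 kcal/mol between the two distorted partners at the transition state at B3LYP-D3(BJ)/def2-SVP in the gas phase.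

How high is the climb, then? The calculation gives a barrier of 6.4 kcal/mol in electronic energy above the complex of the two partners at ωB97M-V/def2-TZVP//B3LYP-D3(BJ)/def2-SVP in the gas phase. And where does the step end? With the ring closed, I arrive at a reaction energy in electronic energy between the minima at the two ends of the path at ωB97M-V/def2-TZVP//B3LYP-D3(BJ)/def2-SVP in the gas phase that comes to -79.8 kcal/mol.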